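What did the forecaster have in hand? I start there. It had the drawn structures, the bonds that change, the level and the medium. It had no energy, no distance, no bond order.

I look at the same drawing. The reactant is `CO[C:5]([O:1][C@H:9](C)[CH:4]=[CH2:6])=[CH2:3]`. The product is `CO[C:5](=[O:1])[CH2:3][CH2:6]/[CH:4]=[CH:9]/C`. C5 carries a methoxy group, the oxygen O1 and the methylene end C3. O1 is tied to C9, which bears a methyl group and the vinyl unit of C4 and C6. I trace the loop: O1, C5, C3, C6, C4, C9, and back to O1. Six atoms. C3-C6 forms. O1-C9 breaks. C5-O1 rises to a double bond, and so does C9-C4. C3-C5 drops to a single bond, and C4-C6 drops to a single bond. The reacting atoms form a ring of six atoms at the saddle point, a chair.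

Now the forecaster's line of thought. The forecaster reasoned that the two oxygens on C5 push electron density toward C3. It reasoned that this push would bring the barrier below that of an all-carbon relative. The forecaster argued that the step should release a lot of energy, since a carbonyl group is made at the price of a weaker carbon-oxygen single bond. From that driving force it expected an early transition state. The new carbon-carbon contact should then still be long, and the breaking carbon-oxygen bond should be stretched only moderately. The forecaster thought the two partial bonds would be unequal, with the making trailing the breaking.

I go to the geometry. I take the breaking bond as my starting point. The path starts with an O1-C9 distance of 1.45 Å at the reactant end of the path. At the saddle point the optimised structure has an O1-C9 distance of 1.87 Å at the transition state. On that stretch, the forecast of 1.92 Å for O1-C9 came out 0.05 Å too long, which counts as a hit.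

Next the new bond. The calculation finds a C3-C6 distance of 2.51 Å. For scale, I note a C3-C6 distance of 1.54 Å at the product end of the path. The blind forecast of 2.25 Å for C3-C6 at the transition state came out 0.26 Å too short.

The saddle point carries a single imaginary frequency of 424i cm-1. Which bond moves in that mode? O1-C9 makes up 63% of the stretching of the two forming and breaking bonds in the imaginary mode.

How far have the bonds come? I need a convention for that: bond orders are Wiberg bond orders in the IAO basis and charges are IAO charges, at B3LYP-D3(BJ)/def2-SVP. Then I read O1-C9 with a bond order of 0.46 at the transition state and C3-C6 with a bond order of 0.24. As progress, O1-C9 stands at 48% of its change in bond order. For its partner, C3-C6 stands at 24% of its change in bond order. I commit to the mean: on average the two forming and breaking bonds stand at 36% of their change in bond order. Regarding where the saddle point lies, the blind forecast that the transition state would be early holds: the saddle point is early.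

Now the energies. The convention comes in here: what follows is electronic energy at B3LYP-D3(BJ)/def2-TZVP on geometries from B3LYP-D3(BJ)/def2-SVP in the gas phase wherever nothing else is named, with each barrier counted from the reactant at its lowest located minimum. I ask what the two sides differ by. The step has a -36.1 kcal/mol reaction energy in electronic energy between the separate, relaxed molecules of the two sides at B3LYP-D3(BJ)/def2-TZVP//B3LYP-D3(BJ)/def2-SVP in the gas phase.

Does a medium matter for the climb? I check one case. Going from the gas phase to the SMD (solvation model based on density) continuum model of acetonitrile at B3LYP-D3(BJ)/def2-SVP, in electronic energy, moves the barrier, counted from the reactant at its lowest located minimum, by 0.5 kcal/mol, which counts as about the same.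

How high is the climb itself? I look at another functional for a second view. That gives a barrier in electronic energy above the reactant at its lowest located minimum at M06-2X/def2-TZVP//B3LYP-D3(BJ)/def2-SVP in the gas phase that comes to 23.8 kcal/mol. Then I return to the convention of this text. There I find a barrier in electronic energy above the reactant at its lowest located minimum at B3LYP-D3(BJ)/def2-TZVP//B3LYP-D3(BJ)/def2-SVP in the gas phase that comes to 16.4 kcal/mol. Against this number, the blind forecast of 25.0 kcal/mol for the barrier in electronic energy above the reactant at its lowest located minimum at B3LYP-D3(BJ)/def2-TZVP//B3LYP-D3(BJ)/def2-SVP in the gas phase came out 8.6 kcal/mol too high.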